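B: How high is the barrier of this step, `c1(CN)n(c(CCCC)n[c:5]1[Cl:6])Cc1ccc(-c2ccccc2C(=O)O)cc1.C(C[NH2:7])C>>c1cc(C(O)=O)c(-c2ccc(cc2)Cn2c(CCCC)n[c:5](c2CN)[NH2+:7]CCC)cc1.[Cl-:6]`?

A: What happens here is an attack of a neutral amine on a heteroaryl carbon that bears chlorine.

B: Which bonds change?

A: Two. C5-N7 forms and C5-Cl6 breaks. In the product N7 bears a formal positive charge and Cl6 is a chloride anion.

B: What stands next to C5?

A: C5 has two ring neighbours: a ring nitrogen and a ring carbon bearing an aminomethyl group. The ring is five-membered and holds two nitrogens. A butyl group sits on the carbon between them, and the second nitrogen carries a benzyl group with a biphenyl unit and a carboxylic acid.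

B: That aminomethyl group has a nitrogen of its own. Does it take part?

A: As drawn, it comes through the step unchanged, and so does the acid. Only the two bonds at C5 change.

B: How long are those two bonds at the saddle point?

A: The optimised structure shows lengths of 1.80 Å for C5-N7 and 1.98 Å for C5-Cl6 at the saddle. For comparison, the computation gives a C5-Cl6 distance of 1.71 Å in the path's first minimum and C5-N7 at 1.44 Å at the end of the path.

B: Lengths alone leave the electrons open. What can we say about those?

A: Here GFN2-xTB provided the Wiberg bond orders and the charges.

B: Then what are the bond orders?

A: In the calculation there is a C5-N7 bond order of 0.48 at the saddle point and a C5-Cl6 bond order of 0.69.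

B: Which partner gives electrons?

A: The propylamine has given up charge at the saddle point, and the substrate has taken up charge at the saddle point.

B: Back to my question, then. What are the terms for the energies?

A: Throughout, barriers start from the complex of both partners, as gas-phase electronic energy, if nothing else is said. The neural network potential OrbMol v2 yielded both geometries and energies.

B: So how high is it?

A: The computation shows a 39.9 kcal/mol barrier. One initial conformer stands behind the barrier.

B: And where does the step finish?

A: This step has a reaction energy that comes to -16.6 kcal/mol from the first minimum to the last, the products staying together as an ion pair. The potential imitates ωB97M-V in def2-TZVPD. The energy of the saddle point was lowered by three tenths of a kcal/mol, to agree with DFT on steps of this kind.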